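Faced with `C[CH2:1][C:9](N)([OH:3])[CH:6]=[CH2:2]` and its product `C[CH2:1][CH:6]([CH3:2])[C:9](N)=[O:3]`, the forecaster pictured one cyclic shift of atoms as its first thought. The drawn structures say which bonds are involved. The hydroxyl hydrogen H3 sits on O3, and O3 sits on C9, the carbon that also carries the amino group, the ethyl group through C1 and the vinyl group through C6. In the product the former H3 is found on the terminal carbon C2, and C1 is attached to C6. Four bonds are therefore made or unmade: C2-H3 forms, C1-C6 forms, O3-H3 breaks and C9-C1 breaks. Alongside these, C9-O3 rises to a double bond and C6-C2 drops to a single bond.

The forecaster reasoned that the height of the barrier would be decided by the cleavage of a strong carbon-carbon single bond at C9. It reasoned that a migrating alkyl carbon should be harder to pass between two centres than a hydrogen, because the carbon could not bridge them with a spherical orbital. The amino group and the oxygen on C9 were expected to ease the climb by supporting the carbonyl character that would develop there. On the hydrogen transfer, the forecaster thought that H3 would lie roughly midway between O3 and C2 at the saddle point. The forecaster argued that the energy release on forming an amide should shift this point somewhat toward the reactant side, so that O3-H3 would be only a little stretched and C2-H3 would still be long. For the transition state as a whole the forecaster judged that it would be central, because the carbon-carbon changes should trail the motion of the hydrogen.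

The calculation can now be followed item by item, geometry at the start. In the optimised saddle point the reacting atoms form a ring of six atoms. The hydroxyl bond begins with an O3-H3 distance of 0.97 Å at the reactant end of the path, and the saddle point has an O3-H3 distance of 1.65 Å at the transition state. The forecast of 1.20 Å for O3-H3 was 0.45 Å too short. The partner bond of the same hydrogen ends with a C2-H3 distance of 1.10 Å at the product end of the path, and the computed saddle point shows a C2-H3 distance of 1.22 Å at the transition state. On this second distance, the forecast of 1.45 Å for C2-H3 was 0.23 Å too long.

The carbon skeleton comes next. The bond from the ethyl group to the carbinol carbon starts with a C9-C1 distance of 1.54 Å at the reactant end of the path, and the saddle point holds a C9-C1 distance of 1.66 Å at the transition state and a C1-C6 distance of 2.37 Å. The new carbon-carbon bond reaches a C1-C6 distance of 1.55 Å at the product end of the path.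

How far has each bond come? A convention is needed here: by bond order is meant the Wiberg bond order in the IAO basis, by charge the IAO charge, at B3LYP-D3(BJ)/def2-SVP. For the hydrogen transfer, O3-H3 has made 76% of its change in bond order at the transition state, and C2-H3 has made 69% of its change in bond order. For the alkyl shift, C9-C1 has made 20% of its change in bond order, and C1-C6 has made 15% of its change in bond order. Over the whole set, the four forming and breaking bonds have made 45% of their change in bond order on average. As to the sequence, along the path O3-H3 and C2-H3 change together, and along the path C9-C1 lags behind O3-H3. The calculation also finds that the path has a single stage. Regarding the place of the saddle point on the path, the blind forecast that the transition state would be central holds: this is a central transition state.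

The energy remains. Its convention is stated once: what follows is electronic energy at ωB97M-V/def2-TZVP on geometries from B3LYP-D3(BJ)/def2-SVP in the gas phase wherever nothing else is named, with each barrier counted from the minimum at the reactant end of the path. The rearrangement has a reaction energy in electronic energy between the minima at the two ends of the path at ωB97M-V/def2-TZVP//B3LYP-D3(BJ)/def2-SVP in the gas phase that comes to -28.5 kcal/mol. The climb to the six-membered saddle point comes out as a 72.4 kcal/mol barrier in electronic energy above the minimum at the reactant end of the path at ωB97M-V/def2-TZVP//B3LYP-D3(BJ)/def2-SVP in the gas phase. The blind forecast of 45.0 kcal/mol for the barrier in electronic energy above the minimum at the reactant end of the path at ωB97M-V/def2-TZVP//B3LYP-D3(BJ)/def2-SVP in the gas phase was 27.4 kcal/mol too low.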